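`[Rh+2:5]<-1<-2<-3<-4(<-[c]5(C)[c]4([c]3(C)[c]1([c-]25C)C)C)([O:2]C(C)=[O:6])<-[n:3]1ccc2ccccc2c1-c1[cH:1]c(-c2nnccc2)n(n1)CC`

Begin with what stays the same on both sides of the step. The metal is Rh5 throughout, the ring with its methyl groups stays on it, and N3 of the isoquinoline stays attached to it. The pyrazole keeps its ethyl group on nitrogen, and its carbon beside C1 keeps the pyridazine ring. Now look at the whole step: `[Rh+2:5]<-1<-2<-3<-4(<-[c]5(C)[c]4([c]3(C)[c]1([c-]25C)C)C)([O:2]C(C)=[O:6])<-[n:3]1ccc2ccccc2c1-c1[cH:1]c(-c2nnccc2)n(n1)CC>>[Rh+2:5]<-1<-2<-3<-4<-5([c:1]6c(-c7[n:3]5ccc5ccccc75)nn(c6-c5nnccc5)CC)(<-[O:2]=C(C)[OH:6])<-[c]5([c-]4([c]3([c]2(C)[c]51C)C)C)C`. As drawn, the step is a metalation of an aromatic carbon by rhodium, with the proton passed to a bound carboxylate. What sits on the metal? In the starting complex Rh5 holds pentamethylcyclopentadienyl and acetate. Alongside those groups you also find N3, which ties the isoquinoline and its pyrazole to Rh5. Both geometries and energies are those of OrbMol v2, a neural network potential. Which atoms move? By the drawing, Rh5-C1 and H1-O6 form, and C1-H1 breaks. Notice also the acetate: at the start O2 carries the single link to the acetate carbon and O6 the double one, and after the step the pair have traded places. Once C1 is attached, Rh5, N3, the isoquinoline carbon, the pyrazole carbon and C1 form a five-membered ring.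

What does the drawing leave open? First, where does C1 sit at the start? Though it is not drawn, at the start C1 is in contact with Rh5. Second, what is the total charge of the system? The complex carries one positive charge in all, with no counterion.

Now follow the shape through the three points. How does the metal reach the carbon? Rh5-C1 passes from 2.48 Å before the step to 2.20 Å at the transition state and to 2.04 Å after the step. What happens to the hydrogen on its way across? C1-H1 is 1.08 Å before the step and 1.37 Å in the transition state. H1-O6 goes from 1.26 Å in the transition state to 0.99 Å after the step. What line does it travel along? The angle C1-H1-O6 is 173° at the saddle point. Does the isoquinoline nitrogen stay in place meanwhile? Rh5-N3 runs from 2.12 Å before the step to 2.11 Å in the transition structure and to 2.13 Å after the step. The angle N3-Rh5-C1 runs from 77° in the transition state to 77° after the step. And how does the acetate sit on the metal? Before the step Rh5-O2 is 2.07 Å, at the saddle point 2.10 Å, after the step 2.17 Å. The angle O2-Rh5-C1 is 98° at the saddle.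

Turn now to the energies. OrbMol v2 approximates ωB97M-V/def2-TZVPD, and a small network taught at this level on like steps corrected the electronic energies. What stands outside the count? Opening the carboxylate chelate comes before this step and is not in the barrier. Gas-phase electronic energy is meant, counted from the first minimum. On the way forward you pass a saddle point 11.5 kcal/mol above the start. The path was followed from a single initial conformer. Where does the path end? The second minimum sits 2.9 kcal/mol above the first. From that end you face an activation barrier of 8.6 kcal/mol for the way back. What must you keep in mind when you read these energies? The electronic energies include no zero-point energy, while a hydrogen moves in this step. The remaining steps of the cycle were not computed.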